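On the board we have `FC(F)(F)OC[C:2]#[CH:5].C[B:1](C)[Cl:7]>>C[B:1](C)/[CH:5]=[C:2](/COC(F)(F)F)[Cl:7]`, and the bonds to account for are these: C5-B1 and C2-Cl7 form, and B1-Cl7 breaks. Let us read the two partners slowly. On the left stands `[CH:5]#[C:2]COC(F)(F)F`, a terminal alkyne: C5 carries the hydrogen, and C2 carries the methylene group that leads through oxygen to the trifluoromethyl group. Beside it we have `C[B:1](C)[Cl:7]`, where B1 holds two methyl groups and Cl7. On the right we have `C[B:1](C)/[CH:5]=[C:2](\[Cl:7])COC(F)(F)F`: B1 is bonded to C5, and Cl7 is bonded to C2. C5 and C2 are joined by a triple bond on the left and by a double bond on the right. B1 has three bonds on the left, to two methyl carbons and to Cl7, and three on the right, to two methyl carbons and to C5. C5 keeps its hydrogen, and C2 keeps its methylene group. The three fluorine atoms at the far end of the chain are drawn alike on both sides. The step drawn here, read from left to right, is a haloboration of an alkyne, boron and the halogen adding to one side over four centres.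

What we can ask of the calculation concerns the path between these two drawings: where its summit lies, what height the summit has, and how the bonds around Cl7 change relative to one another. We write down our conventions. Here the level is B3LYP-D3(BJ)/def2-SVP in the gas phase, energies are told in electronic energy and a barrier is measured from the complex of the two partners, save where something else is named. Charges are IAO charges and bond orders are Wiberg bond orders in the IAO basis.

Now the path, from the reactant end. We keep our eyes on B1, C2 and Cl7, and on the carbon C5. 2% into the stretch of the path in which the bonds change, the electronic energy at B3LYP-D3(BJ)/def2-SVP in the gas phase stands at 8.1 kcal/mol above the complex of the two partners; C5-B1 is 2.45 Å long (bond order 0.09), C2-Cl7 is 2.94 Å long (0.00), B1-Cl7 is 1.82 Å long (1.07).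

Where along this stretch does the transition state lie? The transition state lies at 31% of the stretch of the path in which the bonds change. And what is its height? The saddle point comes out with a barrier of 21.3 kcal/mol at B3LYP-D3(BJ)/def2-SVP in the gas phase, in electronic energy, above the complex of the two partners. Beside that number we set a barrier of 22.4 kcal/mol at ωB97M-V/def2-TZVP//B3LYP-D3(BJ)/def2-SVP in the gas phase, in electronic energy, above the complex of the two partners.

Now Cl7, the atom that has to pass from B1 to C2. Do B1-Cl7 and C2-Cl7 change together, or one after the other? Along the path B1-Cl7 and C2-Cl7 change together. Along the path the bonds change in one stage.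

We stay with Cl7 and read C2-Cl7 and B1-Cl7 once more. 51% into the stretch of the path in which the bonds change, the electronic energy at B3LYP-D3(BJ)/def2-SVP in the gas phase stands at 7.7 kcal/mol above the complex of the two partners; C5-B1 is 1.61 Å long (bond order 0.88), C2-Cl7 is 2.01 Å long (0.77), B1-Cl7 is 2.29 Å long (0.36). At 51% of that stretch the path is not yet at its end: the energy there lies 19.3 kcal/mol above the minimum at the product end of the path. The calculation gives a reaction energy of -11.6 kcal/mol at B3LYP-D3(BJ)/def2-SVP in the gas phase, in electronic energy, between the minima at the two ends of the path.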